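`[H]/N=C([N:9]=[CH2:1])/[C:4](N)=[CH:8]\O`

A: The bond to be made is C8-N9, and nothing is broken outright. Here is the step with its labels: `[H]/N=C([N:9]=[CH2:1])/[C:4](N)=[CH:8]\O>>[H]/N=C1\[N:9]([CH2-:1])[C@@H:8](O)[C:4]1=[NH2+]`.
B: Read it to me from the reactant, `[H]/N=C([N:9]=[CH2:1])/[C:4](N)=[CH:8]\O`.
A: N9 is the nitrogen of the methylene imine; it carries the terminal carbon C1. C8 is the carbon that bears the hydroxyl group, and it is drawn doubly bonded to C4, which holds the amino group. N9 and C4 are both attached to the carbon of the other imine group.
B: So closing C8-N9 gives a ring of four atoms in the product, `[H]/N=C1/[C:4](=[NH2+])[C@H:8](O)[N:9]1[CH2-:1]`. What happens to the two double bonds?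
A: C1-N9 drops to a single bond. C4-C8 drops to a single bond as well. As drawn, C1 ends with a negative formal charge, and the amino nitrogen on C4 becomes a positively charged iminium nitrogen.
B: Charges are separated in the drawing, then, and a small ring is closed. How high is the barrier, and how far does the number depend on the level chosen?
A: The convention comes ahead of any number: unless something else is named, an energy here is an electronic energy at B3LYP-D3(BJ)/def2-SVP in the gas phase, and a barrier is counted from the minimum at the reactant end of the path. The saddle point and both minima were optimised at that level; every other level is a single point on those geometries.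
B: Take the shifts, one level after another. What does leaving out the D3(BJ) term do?
A: For this saddle point, going from B3LYP-D3(BJ)/def2-SVP to B3LYP/def2-SVP//B3LYP-D3(BJ)/def2-SVP, in electronic energy in the gas phase, moves the barrier, counted from the minimum at the reactant end of the path, by 0.6 kcal/mol, which counts as about the same.
B: And the two levels with the other basis set?
A: In the calculation, going from B3LYP-D3(BJ)/def2-SVP to M06-2X/def2-TZVP//B3LYP-D3(BJ)/def2-SVP, in electronic energy in the gas phase, raises the barrier, counted from the minimum at the reactant end of the path, by 1.3 kcal/mol.
B: The remaining one?
A: There, going from B3LYP-D3(BJ)/def2-SVP to ωB97M-V/def2-TZVP//B3LYP-D3(BJ)/def2-SVP, in electronic energy in the gas phase, raises the barrier, counted from the minimum at the reactant end of the path, by 1.4 kcal/mol.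
B: What are the barriers themselves, in that order of levels?
A: For the ring closure, on the geometries optimised at B3LYP-D3(BJ)/def2-SVP, the saddle point's and those of the minima on both sides, the barrier in electronic energy above the minimum at the reactant end of the path in the gas phase comes to 50.5 kcal/mol at B3LYP-D3(BJ)/def2-SVP, 49.9 kcal/mol at B3LYP/def2-SVP, 51.7 kcal/mol at M06-2X/def2-TZVP and 51.9 kcal/mol at ωB97M-V/def2-TZVP.
B: What does the product end of the path cost? Start with the geometry's own level.
A: The computed result is a reaction energy in electronic energy between the minima at the two ends of the path at B3LYP-D3(BJ)/def2-SVP in the gas phase that comes to 38.3 kcal/mol.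
B: And the single points?
A: The same geometries yield a reaction energy in electronic energy between the minima at the two ends of the path at B3LYP/def2-SVP//B3LYP-D3(BJ)/def2-SVP in the gas phase that comes to 37.6 kcal/mol.
B: Next.
A: Then comes a reaction energy in electronic energy between the minima at the two ends of the path at M06-2X/def2-TZVP//B3LYP-D3(BJ)/def2-SVP in the gas phase that comes to 37.9 kcal/mol.
B: And the fourth level?
A: For it the calculation finds a reaction energy in electronic energy between the minima at the two ends of the path at ωB97M-V/def2-TZVP//B3LYP-D3(BJ)/def2-SVP in the gas phase that comes to 39.5 kcal/mol.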